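Which bonds change in the step `C(F)(c1[c:6]c(N(C[CH:8]=[CH2:1])C([C@]2(NN=C(C2)C(F)(F)F)C)=O)c(cc1C#N)Cl)(F)F>>N#Cc1c([c:6]2c(N(C([C@@]3(CC(C(F)(F)F)=NN3)C)=O)C[C@H:8]2[CH2:1])c(c1)Cl)C(F)(F)F`, what does the transition state look like, and how high does the barrier lie?

C8-C6 forms, and C1-C8 becomes a single bond; no bond breaks as drawn. In the reactant, C6 is the carbon of the benzene ring that carries the unpaired electron and bears no hydrogen. It stands between the carbon bearing the amide nitrogen and the carbon bearing a trifluoromethyl group. The ring also bears a chlorine atom and a cyano group. C8 is the inner alkene carbon of the allyl group on the amide nitrogen, and C1 is the terminal methylene carbon of that group. In the product, C6 and C8 are bonded, the unpaired electron sits on C1, and C8 is a stereocentre. The drawing shows an attack of an aryl radical on an allyl group that makes a five-membered ring.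

The double bond of the allyl group shows a C1-C8 length of 1.32 Å at the path's start. How far apart are C8 and C6 in the transition structure, and what length does C1-C8 have there? The saddle point has C8-C6 of length 2.31 Å at the transition state and C1-C8 at 1.34 Å at the transition state. The product shows C8-C6 of length 1.53 Å at the product end and C1-C8 at 1.48 Å at the product end.

How high is the climb to that saddle point? For the energies, gas-phase free energy (298 K and 1 atm, low modes after Grimme) is meant, counted from the starting minimum. The coordinates and energies are those of OrbMol v2, which is a neural network potential. This step has a barrier of 1.8 kcal/mol. And what separates the two sides of the step? The step as a whole has a reaction energy that comes to -31.3 kcal/mol between the path's two minima. One initial conformer lies behind the barrier. The potential was fitted to ωB97M-V in def2-TZVPD.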